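Which bonds have to be made, and which have to give up bond order, in `Clc1ccccc1[C:3]#[N+:9][S-:4].CC(C)(C)[C:8]#[CH:6]>>CC(C)(C)[c:8]1[s:4][n:9][c:3](-c2ccccc2Cl)[cH:6]1`?

The step drawn here, read from left to right, is a 1,3-dipolar cycloaddition of a nitrile sulfide to an alkyne.

The bonds to be made are C3-C6 and S4-C8. Two bonds form, and each joins one molecule to the other. No bond between the labelled atoms breaks. C3-N9 and C6-C8 are triple bonds in the drawn reactants and lose order in the product, where each is a ring bond.

The nitrile sulfide `[S-:4][N+:9]#[C:3]c1ccccc1Cl` has its reacting atoms in a row: C3 is triply bonded to N9, and N9 is singly bonded to S4. Formal charges are drawn on it, plus on N9 and minus on S4. C3 bears a benzene ring, and that ring has a chlorine on the carbon next to the one attached to C3. The alkyne `[CH:6]#[C:8]C(C)(C)C` has a terminal carbon, C6, bearing one hydrogen, and an inner carbon, C8, bearing a tert-butyl group.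

The pairing of the ends is fixed by the drawing: C3, the carbon end of the nitrile sulfide, is joined to C6, the carbon with the hydrogen, and S4, the sulfur end, is joined to C8, the carbon with the tert-butyl group. The sulfur-nitrogen bond stays in place.

The product `CC(C)(C)[c:8]1[cH:6][c:3](-c2ccccc2Cl)[n:9][s:4]1` is an isothiazole, with a new five-membered ring of S4, N9, C3, C6 and C8 and no formal charges. C3 now bears the chlorophenyl ring, C6 its hydrogen, and C8 the tert-butyl group.

B3LYP-D3(BJ)/def2-SVP, gas phase, for energies, geometries and harmonic frequencies alike; in this class two molecules meet at the saddle point, and both barriers count from the separated molecules.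

The energy that vibrations keep at absolute zero, the zero-point energy, differs between starting point and saddle point: that difference is added.

The barrier goes from 6.9 kcal/mol in electronic energy to 7.3 kcal/mol with zero-point energy: by +0.4 kcal/mol.

337 reactions counted for the class: a median correction of +0.5 kcal/mol, four in five between +0.3 kcal/mol and +0.8 kcal/mol.

A margin of 0.3 kcal/mol around the electronic barrier plus 0.5 kcal/mol took in at least four in five of these reactions: keep it for a further reaction.

This reaction's own sum, 7.4 kcal/mol, misses the computed 7.3 kcal/mol by 0.1 kcal/mol: inside the margin.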